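Let us start with the bonds, and you can follow them in `C=C/[CH:6]=[N+:7](/C)[CH2-:2].C[C:8]#[C:5]Br>>C=C[C@@H:6]1[N:7](C)[CH2:2][C:5](Br)=[C:8]1C`. C6-C8 forms and C2-C5 forms. Look at the alkyne `C[C:8]#[C:5]Br`: its C8-C5 bond is drawn triple and drops to a double bond. In `C=C/[CH:6]=[N+:7](\[CH2-:2])C` the C6-N7 bond is drawn double and drops to a single bond. What holds the two new bonds in one frame? The atoms C2, N7 and C6 of one reactant and C5 and C8 of the other, so at the transition state the reacting atoms form a ring of five atoms. In the product `C=C[C@H:6]1[C:8](C)=[C:5](Br)[CH2:2][N:7]1C` you find bromine on C5, a methyl group on C8 and the vinyl group still on C6.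

Now you ask: how high is the barrier? Stop there for a moment. High above what, and by which level of theory? One saddle point can carry several numbers, and you need the convention before any of them means anything. Here it is: what follows is electronic energy at ωB97M-V/def2-TZVP on geometries from B3LYP-D3(BJ)/def2-SVP in the gas phase wherever nothing else is named, with each barrier counted from the separated molecules.

With that fixed, the calculation finds a 0.7 kcal/mol barrier in electronic energy above the separated molecules at ωB97M-V/def2-TZVP//B3LYP-D3(BJ)/def2-SVP in the gas phase.

What if you keep the level and move the zero? You are free to begin the count at another place. Then the same saddle point shows a 6.3 kcal/mol barrier in electronic energy above the complex of the two partners at ωB97M-V/def2-TZVP//B3LYP-D3(BJ)/def2-SVP in the gas phase.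

How far apart do the two zeros lie at the level of the geometries themselves? There, counted from the complex of the two partners the barrier in electronic energy at B3LYP-D3(BJ)/def2-SVP in the gas phase is 6.9 kcal/mol higher than counted from the separated molecules. Keep basis-set superposition in mind: with a double-zeta basis, partners that sit close use each other's basis functions, so the complex and the saddle point both come out a few kcal/mol too low relative to the separated molecules.

Next you keep the zero and the geometries and change only the level. Set side by side, the barrier in electronic energy above the separated molecules in the gas phase, always with the saddle point and the minima on both sides as optimised at B3LYP-D3(BJ)/def2-SVP, comes to -2.3 kcal/mol at B3LYP-D3(BJ)/def2-SVP, 4.7 kcal/mol at B3LYP/6-31G(d), -2.1 kcal/mol at M06-2X/6-31G(d), -2.5 kcal/mol at PBE0-D3(BJ)/def2-SVP and 0.7 kcal/mol at ωB97M-V/def2-TZVP.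

How does each of these stand against the geometry's own level? Take them one at a time. For the plain hybrid, in electronic energy in the gas phase, the change from B3LYP-D3(BJ)/def2-SVP to B3LYP/6-31G(d)//B3LYP-D3(BJ)/def2-SVP raises the barrier, counted from the separated molecules, by 7.1 kcal/mol. For the next one on your list, in electronic energy in the gas phase, the change from B3LYP-D3(BJ)/def2-SVP to M06-2X/6-31G(d)//B3LYP-D3(BJ)/def2-SVP moves the barrier, counted from the separated molecules, by 0.2 kcal/mol, which counts as about the same. And for the remaining one, in electronic energy in the gas phase, the change from B3LYP-D3(BJ)/def2-SVP to PBE0-D3(BJ)/def2-SVP//B3LYP-D3(BJ)/def2-SVP moves the barrier, counted from the separated molecules, by 0.2 kcal/mol, which counts as about the same.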